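Student: What has to happen to the bonds in `CC(C)(c1c(F)c(F)c(F)c(F)c1F)[S@@H+:1][SiH2-:4]>>CC(C)(c1c(F)c(F)c(F)c(F)c1F)[S:1][SiH3:4]`, and how hard is it?

Tutor: Start with the bonds. Si4-H1 forms and S1-H1 breaks, and H1 is the one atom that changes partner. As drawn, from left to right, this step is a shift of a hydrogen from sulfur to silicon in the Lewis adduct of a silylene with a single thiol molecule, the second half of the insertion into the S-H bond, computed in the gas phase.

Now look at what surrounds the reacting atoms. In the drawing on the left, S1 carries a formal positive charge and Si4 a formal negative charge. The two atoms are joined to each other on both sides of the arrow. Si4 holds two other hydrogens. S1 also holds a carbon that bears two methyl groups and a benzene ring with five fluorines. On the right, both formal charges are gone.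

Several questions stand open. How long are Si4-H1 and S1-H1 at the transition state? How far has each bond come there? What becomes of the charges on the way? How high is the barrier, and where does the step end?

Take the lengths. The hydrogen begins on sulfur with S1-H1 measuring 1.35 Å at the reactant end of the path, and the finished product has Si4-H1 measuring 1.49 Å at the product end of the path. The saddle point shows Si4-H1 at 1.64 Å and S1-H1 at 1.65 Å at the transition state.

Next, how far has each bond come? By bond order is meant the Wiberg bond order in the IAO basis, by charge the IAO charge, at B3LYP-D3(BJ)/def2-SVP. The calculation finds Si4-H1 with a bond order of 0.56 at the transition state and S1-H1 with a bond order of 0.41. The two forming and breaking bonds have made 60% of their change in bond order on average. Does one of the two bonds run ahead of the other? Si4-H1 and S1-H1 are about equally far along at the transition state.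

What about the charges on the two heavy atoms? The path opens with a charge of -0.08 e on Si4 at the reactant end of the path and a charge of 0.19 e on S1. Next come a charge of 0.19 e on Si4 at the transition state and a charge of -0.05 e on S1.

And where does the saddle point lie between the two ends? The transition state is late, and the path runs in one stage.

Only now comes the height of the step. What follows is free energy (low modes after Grimme, 1 atm) at ωB97M-V/def2-TZVP on geometries from B3LYP-D3(BJ)/def2-SVP in the gas phase, with each barrier counted from the minimum at the reactant end of the path, wherever nothing else is named. The step has a barrier that comes to 17.7 kcal/mol in free energy (low modes after Grimme, 1 atm) above the minimum at the reactant end of the path at ωB97M-V/def2-TZVP//B3LYP-D3(BJ)/def2-SVP in the gas phase.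

And the far end? The calculation closes the step with a -44.3 kcal/mol reaction energy in free energy (low modes after Grimme, 1 atm) between the minima at the two ends of the path at ωB97M-V/def2-TZVP//B3LYP-D3(BJ)/def2-SVP in the gas phase.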